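Start with the bonds that have to be made and broken in `Fc1c(F)c(F)c([C@@H:6]([CH:1]=[CH2:9])[O:7][C:4](C(Cl)(Cl)Cl)=[NH:3])c(F)c1F>>Fc1c(F)c(F)c(/[CH:6]=[CH:1]/[CH2:9][NH:3][C:4](C(Cl)(Cl)Cl)=[O:7])c(F)c1F`: N3-C9 forms and O7-C6 breaks. Now read the rest off the drawing. C4-O7 rises to a double bond, while N3-C4 drops to a single bond. Along the carbon chain, C6-C1 rises to a double bond and C1-C9 drops to a single bond. C6 carries a pentafluorophenyl group, and C4 carries a trichloromethyl group. As drawn, from left to right, this step is a [3,3]-sigmatropic rearrangement of an allylic imidate to an amide (the Overman type).

What does the saddle point look like? In the calculation the reacting atoms form a ring of six atoms, a chair. Count them with me: N3, C4, O7, C6, C1, C9.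

Here is our question for today. How high is the barrier of this step? And when you quote it, which number do you mean? We have one saddle point and several kinds of energy, so let us fix our starting point. Here, energies are given in electronic energy at ωB97M-V/def2-TZVP//B3LYP-D3(BJ)/def2-SVP in the gas phase, unless something else is named, and a barrier is counted from the reactant at its lowest located minimum. On that count, the step faces a barrier in electronic energy above the reactant at its lowest located minimum at ωB97M-V/def2-TZVP//B3LYP-D3(BJ)/def2-SVP in the gas phase that comes to 34.1 kcal/mol.

Now walk through the kinds of energy, one at a time. What does vibration do to that number? Zero-point energy is the vibrational energy that a molecule keeps even at the bottom of its potential well. Bring it in, and the step faces a barrier in electronic energy with zero-point energy above the reactant at its lowest located minimum at ωB97M-V/def2-TZVP//B3LYP-D3(BJ)/def2-SVP in the gas phase that comes to 33.1 kcal/mol.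

Enthalpy is the next rung, and there you find a barrier in enthalpy above the reactant at its lowest located minimum at ωB97M-V/def2-TZVP//B3LYP-D3(BJ)/def2-SVP in the gas phase that comes to 32.7 kcal/mol. You can make that comparison on a second footing too: going from electronic energy to enthalpy at B3LYP-D3(BJ)/def2-SVP in the gas phase lowers the barrier, counted from the reactant at its lowest located minimum, by 1.4 kcal/mol.

And free energy? The calculation has a barrier in free energy (harmonic, 1 atm) above the reactant at its lowest located minimum at ωB97M-V/def2-TZVP//B3LYP-D3(BJ)/def2-SVP in the gas phase that comes to 33.9 kcal/mol. Change the treatment of the low modes, and you read a barrier in free energy (low modes after Grimme, 1 atm) above the reactant at its lowest located minimum at ωB97M-V/def2-TZVP//B3LYP-D3(BJ)/def2-SVP in the gas phase that comes to 33.6 kcal/mol.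

What about the standard state? Take the other one, and the step faces a barrier in free energy (harmonic, 1 M) above the reactant at its lowest located minimum at ωB97M-V/def2-TZVP//B3LYP-D3(BJ)/def2-SVP in the gas phase that comes to 33.9 kcal/mol. Apply the low-mode treatment on that standard state, and you reach a barrier in free energy (low modes after Grimme, 1 M) above the reactant at its lowest located minimum at ωB97M-V/def2-TZVP//B3LYP-D3(BJ)/def2-SVP in the gas phase that comes to 33.6 kcal/mol.

Where does the step lead? The step gives a -26.2 kcal/mol reaction energy in electronic energy between the minima at the two ends of the path at B3LYP-D3(BJ)/def2-SVP in the gas phase. The path gives a -20.8 kcal/mol reaction energy in electronic energy between the minima at the two ends of the path at ωB97M-V/def2-TZVP//B3LYP-D3(BJ)/def2-SVP in the gas phase.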